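Reading the drawing, allyl member: `C=CC[N+:6](=[CH2:7])[O-:8].O=[N+]([O-])/[CH:1]=[CH:4]/C(F)(F)F>>C=CC[N:6]1[CH2:7][C@@H:1]([N+](=O)[O-])[C@H:4](C(F)(F)F)[O:8]1`. On the alkene, C1 carries the nitro group and C4 carries the trifluoromethyl group. On the nitrone, C7 is a bare methylene end drawn double to N6, and O8 hangs on N6 as well. Two bonds form, C7-C1 and O8-C4, and they close a ring of five atoms: N6, C7, C1, C4 and O8.

The ethyl member takes the same alkene, with `[CH2:7]=[N+:6]([O-:8])CC` as its nitrone. That is the one change: allyl or ethyl on N6. N6 gets no new bond of its own. It stands next to C7 and O8, which get one each, and the varied group stands on N6.

The forecaster reasoned that ethyl would be the slightly better electron donor. That should make the ethyl nitrone marginally more reactive toward this alkene. The allyl group might reach back to the nitro group and pick up a small contact that ethyl would lack. The forecaster expected these two effects to oppose each other at one small size. It concluded that the two barriers would come out the same.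

Here the level is ωB97M-V/def2-TZVP//B3LYP-D3(BJ)/def2-SVP in the gas phase, energies are told in electronic energy and a barrier is measured from the separated molecules, save where something else is named. The order of the two barriers: the blind forecast that the two barriers would come out about the same does not hold: the barrier in electronic energy above the separated molecules at ωB97M-V/def2-TZVP//B3LYP-D3(BJ)/def2-SVP in the gas phase for the ethyl member, 0.2 kcal/mol, is higher than that for the allyl member, -1.1 kcal/mol. The blind forecast of 0.4 kcal/mol for the gap between the two barriers in electronic energy above the separated molecules at ωB97M-V/def2-TZVP//B3LYP-D3(BJ)/def2-SVP in the gas phase came out 0.9 kcal/mol too small. Put as the effect of the group on N6, the barrier in electronic energy above the separated molecules at ωB97M-V/def2-TZVP//B3LYP-D3(BJ)/def2-SVP in the gas phase of the allyl member lies 1.3 kcal/mol below that of the ethyl member.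

Now the two transition states. The bond orders are of Wiberg's kind, in the IAO basis, at B3LYP-D3(BJ)/def2-SVP. The bonds to ask about are the two new ones, C7-C1 and O8-C4, one at a time, and then how evenly they go. The two members are about the same in the C7-C1 distance, the O8-C4 distance, the mean share of their change in bond order that the two forming bonds have made and the synchronicity, all at the transition state. On the position along the path, the transition state is early in both members.

Next, where the step ends: the reaction energy in electronic energy between the separate, relaxed molecules of the two sides at ωB97M-V/def2-TZVP//B3LYP-D3(BJ)/def2-SVP in the gas phase for the ethyl member, -39.0 kcal/mol, is higher than that for the allyl member, -40.5 kcal/mol. For the same two saddle points, the barrier in electronic energy above the separated molecules at B3LYP-D3(BJ)/def2-SVP in the gas phase for the ethyl member, -5.4 kcal/mol, is higher than that for the allyl member, -7.4 kcal/mol.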